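Look at the reaction as drawn: `FC(F)[c:8]1nc[cH:4][n:1][n:5]1.COc1ccc([C:9]#[CH:6])cc1>>COc1ccc(-[c:9]2[cH:4]cn[c:8](C(F)F)[cH:6]2)cc1.[N:1]#[N:5]`. Take the triazine, `FC(F)[c:8]1nc[cH:4][n:1][n:5]1`. What sits on its reacting atoms? C8 bears a difluoromethyl group and stands between N5 and the unlabelled third ring nitrogen. C4 bears a hydrogen and stands next to N1, and N1 is bonded to N5. C8 and C4 lie para to each other in the six-membered ring. Now the alkyne, `COc1ccc([C:9]#[CH:6])cc1`. Its carbon C9 bears the para-methoxyphenyl ring, and its carbon C6 bears a hydrogen. As drawn, from left to right, this step is a Diels-Alder reaction of a triazine or pyridazine with an alkyne in which dinitrogen leaves in the same kinetic step. From the saddle point the path followed at this level leads down to the aromatic ring and dinitrogen and passes the bicyclic adduct's geometry without stopping at a minimum. Which bonds change, then? Two bonds form: C8-C6 and C4-C9, each joining a carbon of the triazine to a carbon of the alkyne. Two bonds break: C8-N5 and N1-C4, the two bonds that tie N1 and N5 to the rest of the ring. N5-N1 ends as the triple bond of dinitrogen, `N#N`. What is new in the other product, `COc1ccc(-[c:9]2[cH:4]cn[c:8](C(F)F)[cH:6]2)cc1`? It has a pyridine ring, six-membered with one nitrogen, and C6-C9, the triple bond of the alkyne, is now a ring bond. In that ring C6, with its hydrogen, stands between C8, with the difluoromethyl group, and C9, with the para-methoxyphenyl ring, and C9 is bonded to C4, which bears its hydrogen. In the steps of this class two molecules meet at the saddle point; either barrier is a height above the separated molecules; energies, harmonic frequencies and geometries are from B3LYP-D3(BJ)/def2-SVP, each gas ideal, 1 atm, 298.15 K. A Gibbs free energy of activation adds to the electronic barrier the changes in zero-point energy, thermal enthalpy and, times minus the temperature, entropy. In electronic energy the barrier is 15.9 kcal/mol, in free energy 29.3 kcal/mol: this step's correction comes to +13.4 kcal/mol. By itself the entropy term is +13.5 kcal/mol: two molecules that moved freely are one unit at the saddle point, and that motion is now vibration. Over 296 counted steps of the class: a median correction of +14.1 kcal/mol, +12.9 kcal/mol to +15.4 kcal/mol for four in five; this step's correction lies inside that range. An estimate for a further step of the class: its electronic barrier and 14.1 kcal/mol on top, give or take 1.3 kcal/mol; at least four counted steps in five bear that out. This step's own sum, 30.0 kcal/mol, misses the computed 29.3 kcal/mol by 0.7 kcal/mol: inside the margin.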